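Look at the ether `[CH2:13]=[CH:10][CH2:8][O:3][c:9]1[cH:12][cH:11][cH:7][c:4](CC)[cH:2]1` before anything else. What sits where? O3 hangs on ring carbon C9 and carries the allyl chain C8, C10, C13. Next to C9 in the ring lies C2, which bears a hydrogen, and next to C2 lies C4, which bears the ethyl group. In the product `[CH2:8]=[CH:10][CH2:13][C@@H:2]1[C:9](=[O:3])[CH:12]=[CH:11][CH:7]=[C:4]1CC` the allyl chain has moved: C2-C13 forms, O3-C8 breaks, and C9-O3 rises to a double bond. Inside the chain, C8-C10 rises to a double bond and C10-C13 drops to a single bond. At the transition state six of the labelled atoms form a ring, in a chair shape.

What would you say of the energies with only these drawings in hand? The forecaster reasoned that the benzene ring must give up part of its special stabilisation on the way to the saddle point. It expected the ethyl group beside C2 to push the barrier up somewhat. For the reaction energy, the forecaster argued that a new carbonyl group and a new carbon-carbon single bond should outweigh what is given up. It thought that the lost ring stabilisation would take back much of that gain, so that the dienone should still lie below the ether.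

Now you need a convention, stated once: what follows is electronic energy at ωB97M-V/def2-TZVP on geometries from B3LYP-D3(BJ)/def2-SVP in the gas phase wherever nothing else is named, with each barrier counted from the reactant at its lowest located minimum. For this step the calculation finds a barrier of 38.9 kcal/mol in electronic energy above the reactant at its lowest located minimum at ωB97M-V/def2-TZVP//B3LYP-D3(BJ)/def2-SVP in the gas phase. On the height of the climb, the blind forecast of 35.0 kcal/mol for the barrier in electronic energy above the reactant at its lowest located minimum at ωB97M-V/def2-TZVP//B3LYP-D3(BJ)/def2-SVP in the gas phase was 3.9 kcal/mol too low. The blind forecast of -6.0 kcal/mol for the reaction energy in electronic energy between the separate, relaxed molecules of the two sides at ωB97M-V/def2-TZVP//B3LYP-D3(BJ)/def2-SVP in the gas phase was 13.8 kcal/mol too low.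

Which other numbers may you quote for the same saddle point? Walk through the kinds of energy one by one. With vibrations in their ground state included, going from electronic energy to electronic energy with zero-point energy at B3LYP-D3(BJ)/def2-SVP in the gas phase lowers the barrier, counted from the reactant at its lowest located minimum, by 1.3 kcal/mol. Next, going from electronic energy to enthalpy at B3LYP-D3(BJ)/def2-SVP in the gas phase lowers the barrier, counted from the reactant at its lowest located minimum, by 1.8 kcal/mol. One step on, going from electronic energy to free energy (harmonic, 1 atm) at B3LYP-D3(BJ)/def2-SVP in the gas phase moves the barrier, counted from the reactant at its lowest located minimum, by 0.2 kcal/mol, which counts as about the same. Treat the softest vibrations in the other way and going from electronic energy to free energy (low modes after Grimme, 1 atm) at B3LYP-D3(BJ)/def2-SVP in the gas phase moves the barrier, counted from the reactant at its lowest located minimum, by 0.5 kcal/mol, which counts as about the same. The standard state of a free energy for dissolved species is a fixed concentration of one mole per litre in place of a fixed gas pressure. In that convention you arrive at a barrier of 38.4 kcal/mol in free energy (low modes after Grimme, 1 M) above the reactant at its lowest located minimum at ωB97M-V/def2-TZVP//B3LYP-D3(BJ)/def2-SVP in the gas phase.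

And from where do you count? Starting from the other zero, the same saddle point shows a barrier of 38.9 kcal/mol in electronic energy above the minimum at the reactant end of the path at ωB97M-V/def2-TZVP//B3LYP-D3(BJ)/def2-SVP in the gas phase.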